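What has to be made and broken in `NC(=O)[c:13]1[cH:2][cH:7][cH:6][c:10]([O:9][CH2:3][CH:8]=[CH2:5])[cH:1]1>>NC(=O)[C:13]1=[CH:1][C:10](=[O:9])[C@H:6]([CH2:5][CH:8]=[CH2:3])[CH:7]=[CH:2]1`, and what does its barrier come to?

The bond to make is C6-C5, and the bond to break is O9-C3. The step drawn here, read from left to right, is a Claisen-type [3,3]-sigmatropic rearrangement of an allyl vinyl or allyl aryl ether, sulfide or amine.

The reactant, `[CH2:5]=[CH:8][CH2:3][O:9][c:10]1[cH:6][cH:7][cH:2][c:13](C(N)=O)[cH:1]1`, is a benzene ring with two substituents. C10 bears O9, and O9 carries the allyl chain C3, C8, C5, in which C3 is the methylene bonded to oxygen and C5 is the terminal methylene. C13 bears the carboxamide group. The ring runs C13, C2, C7, C6, C10, C1, so C1 stands between the two substituted carbons. C6 is the other ring carbon next to C10, and it carries one hydrogen.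

The new bond joins C5, the terminal carbon of the chain, to C6. Within the chain, C3-C8 rises to a double bond and C8-C5 drops to a single bond. C10-O9 rises to a double bond. In the ring, C6-C10 drops to a single bond, as do C6-C7, C10-C1 and C13-C2, while C7-C2 rises to a double bond, as does C13-C1. At the saddle point, C6, C5, C8, C3, O9 and C10 form a six-membered ring in a chair shape, and C6-C7, C10-C1, C13-C2, C7-C2 and C13-C1 lie outside it.

The product, `[CH2:3]=[CH:8][CH2:5][C@@H:6]1[CH:7]=[CH:2][C:13](C(N)=O)=[CH:1][C:10]1=[O:9]`, is a cyclohexadienone with its ketone at C10. C6 now bears a hydrogen and an allyl group that ends in the new terminal methylene C3.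

Counted from the reactant at its lowest located minimum: electronic energies, gas phase, geometries from B3LYP-D3(BJ)/def2-SVP throughout. At B3LYP/def2-SVP this step's barrier is 38.2 kcal/mol, at B3LYP-D3(BJ)/def2-SVP 34.7 kcal/mol: a move by -3.5 kcal/mol. The class's own record, 2,091 steps computed alike: a median move of -3.3 kcal/mol, eight of ten from -5.2 kcal/mol to -1.6 kcal/mol: this step lies inside that span. What to allow for on a next step of this class computed alike: 1.9 kcal/mol around the barrier at B3LYP/def2-SVP with the class's median added, as in eight of ten or more of these steps. On this step itself 38.2 kcal/mol with the median added gives 34.9 kcal/mol, 0.2 kcal/mol from the 34.7 kcal/mol at B3LYP-D3(BJ)/def2-SVP: within that allowance.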